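In `n1ccc2nc(nn2c1-c1c(C)c[n:5]cc1)N.[Br:4][CH2:8]c1ccc(F)cc1>>c1[n+:5]([CH2:8]c2ccc(cc2)F)ccc(-c2nccc3nc(nn23)N)c1C.[Br-:4]`, N5 sits in a pyridine-type ring. Both of its ring neighbours carry hydrogen, the methyl group stands on a ring carbon two bonds from N5, and the fused bicyclic group with its amino group stands on the ring carbon opposite N5. In the fluorobenzyl bromide, C8 is a methylene carbon bound to Br4 and to a ring that bears fluorine opposite that link. Between the two sides, the N5-C8 bond forms and the C8-Br4 bond breaks. In the product, N5 bears a formal positive charge and Br4 is a bromide anion. In kind, the step is a substitution of halide by the ring nitrogen of a pyridine-type ring. How high is the saddle point between the two sides? What number does that height take in another kind of energy, and from which zero is it counted?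

For the numbers below, values are gas-phase electronic energy, measured from the separate molecules, save where noted. Behind energies and coordinates stands a neural network potential, OrbMol v2. On this convention, the step has a barrier of 23.2 kcal/mol above the isolated molecules, in electronic energy. The path was traced from one initial conformer.

What becomes of that number in free energy? In the treatment of low modes after Grimme, each vibration's entropy lies between that of a harmonic oscillator and that of a free rotor, a softer vibration standing closer to the rotor, while zero-point energy and enthalpy stay harmonic. The barrier counted from the isolated molecules rises by 14.3 kcal/mol once free energy (298 K, 1 atm, low modes treated after Grimme) is used instead of electronic energy. The same saddle point then has a barrier of 37.5 kcal/mol above the separated molecules, in free energy.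

Two partners also offer a second zero for the count. On that zero, this step has a barrier of 28.8 kcal/mol above the complex of both partners, in electronic energy. The electronic barrier is 5.6 kcal/mol higher from the partners' complex than from the separated molecules. Taken in free energy, the same saddle point has a barrier of 30.3 kcal/mol above the complex of the two partners, in free energy. The potential approximates ωB97M-V with def2-TZVPD.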